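What has to happen to the bonds in `[H]/[N:3]=[C:5](\C)[N:4]=[C:2](C)C>>C[C:2]1(C)[N:4]=[C:5](C)[NH:3]1`, and how high is the barrier of this step?

The bond to be made is C2-N3, and the bonds that change order in the same step are C2-N4, C5-N4 and C5-N3. The steps of its class are taken from two public data sets and computed anew: those in which the same pattern of bonds between the same elements forms, breaks and changes in order.

Let us read the reactant along its chain. It is a neutral open-chain molecule with no ring, and its backbone is the four atoms N3, C5, N4 and C2. N3 is double-bonded to C5, C5 is single-bonded to N4, and N4 is double-bonded to C2. Two double bonds therefore stand on either side of one single bond, with N3 and C2 at the ends of the chain.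

Now look at what sits on each of these atoms. N3 carries one hydrogen. C5 carries one methyl group. N4 carries no substituent at all: its bonds all lie within the chain. C2 carries two methyl groups, so this end of the chain is a carbon with two identical substituents.

In the step, the two ends of the chain join, and C2-N3 forms as the new bond. C2-N4 drops to a single bond, and C5-N3 drops to a single bond. C5-N4 rises to a double bond. Both structures hold the same atoms, so this is an isomerisation with one reactant and one product.

What is new in the product is a four-membered ring of C2, N4, C5 and N3, whose one double bond lies between C5 and N4. C2 now bears two ring nitrogens beside its two methyl groups, and N3 bears its hydrogen and two ring bonds.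

Gas phase, electronic energies, barriers from the minimum at the reactant end of the path; the geometries come from B3LYP-D3(BJ)/def2-SVP. -2.2 kcal/mol: by so much this step's barrier moves from M06-2X/def2-TZVP, 36.5 kcal/mol, to ωB97M-V/def2-TZVP, 34.3 kcal/mol. The class's own record, 33 steps computed alike: a median move of -1.9 kcal/mol, eight of ten from -2.3 kcal/mol to -1.4 kcal/mol: this step lies inside that span. In eight of ten or more of these steps the class's median, added to the barrier at M06-2X/def2-TZVP, gave the barrier at ωB97M-V/def2-TZVP to within 0.5 kcal/mol: on a next step of the class computed alike allow for that much. For this step too the sum came within the allowance: 34.6 kcal/mol, 0.3 kcal/mol from its barrier at ωB97M-V/def2-TZVP; without the median added the miss is 2.2 kcal/mol; this step is itself among the 33 steps counted.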